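What the forecaster had in hand was the drawn reaction `O=[S:2]1(=O)[CH2:8][CH:3]=[CH:9][C@@H:5]1c1ccoc1>>O=[S:2]=O.c1cc(/[CH:5]=[CH:9]/[CH:3]=[CH2:8])co1`, the list of bonds that change, the level and the medium; every number of the calculation stayed out of sight. The reactant `O=[S:2]1(=O)[CH2:8][CH:3]=[CH:9][C@@H:5]1c1ccoc1` is a five-membered ring built from S2, C8, C3, C9 and C5. S2 carries two oxygen atoms, C8 is a methylene carbon, C3 and C9 share the ring double bond, and C5 bears a hydrogen atom and a furan ring. The products are sulfur dioxide, `O=[S:2]=O`, and the open-chain diene `[CH2:8]=[CH:3]/[CH:9]=[CH:5]/c1ccoc1`, in which the furan ring stands on C5 and the C9-C5 double bond is drawn trans. Two bonds break, C8-S2 and C5-S2. C8-C3 and C9-C5 each rise to a double bond, and C3-C9 drops to a single bond.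

The forecaster reasoned that the two breaking bonds should differ. The forecaster argued that the furan ring should stabilise C5 through conjugation as its bond to sulfur loosens. The forecaster also judged that the bond at this substituted carbon would be weaker than the one at the methylene carbon C8. C5-S2 was therefore expected to stretch further than C8-S2 at the saddle point. The forecaster reasoned that conjugation with the emerging diene should bring the barrier somewhat below that of the parent ring without the furan. The forecaster assumed an endothermic step. The forecaster concluded that the transition state should lie late, because the breaking bonds would be considerably stretched while the diene would be only partly formed.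

The calculation locates a saddle point between `O=[S:2]1(=O)[CH2:8][CH:3]=[CH:9][C@@H:5]1c1ccoc1` and the products, with a single imaginary frequency of 256i cm-1, and the path has a single stage. Of the stretching of the two breaking bonds in the imaginary mode, C8-S2 makes up 64%. Each of the two breaking bonds can now be followed from the ring to the saddle point. On the methylene side the optimised ring has C8-S2 measuring 1.84 Å at the reactant end of the path. The saddle point on that side has C8-S2 measuring 2.13 Å at the transition state. The forecast of 2.25 Å for C8-S2 was 0.12 Å too long, which counts as a hit. On the furan side the optimised ring has C5-S2 measuring 1.88 Å at the reactant end of the path. The saddle point on this side has C5-S2 measuring 2.45 Å at the transition state. The forecast of 2.50 Å for C5-S2 was 0.05 Å too long, which counts as a hit.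

Charges and bond orders come next. By bond order is meant the Wiberg bond order in the IAO basis, by charge the IAO charge, at B3LYP-D3(BJ)/def2-SVP. The charges begin at sulfur, with S2 with a charge of 1.89 e at the reactant end of the path and S2 with a charge of 1.53 e at the transition state. The methylene end shows C8 with a charge of -0.44 e at the reactant end of the path and C8 with a charge of -0.36 e at the transition state. The carbon that bears the furan ring shows C5 with a charge of -0.28 e at the reactant end of the path and C5 with a charge of -0.15 e at the transition state. For the two bonds to sulfur, the saddle point has a C8-S2 bond order of 0.46 and a C5-S2 bond order of 0.27. The chain from C8 to C5 holds the three remaining bonds that change, and there the calculation has a C8-C3 bond order of 1.28, a C9-C5 bond order of 1.32 and a C3-C9 bond order of 1.56. As for the progress of the two bonds to sulfur, C8-S2 has covered 38% of the way to its product bond order, and C5-S2 has covered 63% of the way to its product bond order. At the transition state, C5-S2 is further along than C8-S2. As a pair, the two breaking bonds have made 50% of their change in bond order on average at the transition state. The blind forecast that the transition state would be late does not hold: the transition state is central.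

Two energetic questions remain: what the whole step costs, and how high the saddle point stands. Barriers are counted from the reactant at its lowest located minimum; unless something else is named they are given in electronic energy with zero-point energy, in the gas phase, at ωB97M-V/def2-TZVP//B3LYP-D3(BJ)/def2-SVP. For the ring set against sulfur dioxide and the diene, the calculation arrives at a reaction energy in electronic energy with zero-point energy between the separate, relaxed molecules of the two sides at ωB97M-V/def2-TZVP//B3LYP-D3(BJ)/def2-SVP in the gas phase that comes to 9.3 kcal/mol. Does a surrounding medium move the climb? Going from the gas phase to the SMD (solvation model based on density) continuum model of acetonitrile at B3LYP-D3(BJ)/def2-SVP, in electronic energy, moves the barrier, counted from the reactant at its lowest located minimum, by 0.0 kcal/mol, which counts as about the same. For a second solvent, going from the gas phase to the SMD (solvation model based on density) continuum model of toluene at B3LYP-D3(BJ)/def2-SVP, in electronic energy, moves the barrier, counted from the reactant at its lowest located minimum, by 0.2 kcal/mol, which counts as about the same. The height of the saddle point itself comes last. On the geometries optimised at B3LYP-D3(BJ)/def2-SVP, the saddle point's and those of the minima on both sides, the barrier in electronic energy with zero-point energy above the reactant at its lowest located minimum in the gas phase comes to 13.2 kcal/mol at B3LYP-D3(BJ)/def2-SVP, 23.3 kcal/mol at M06-2X/6-31G(d), 20.0 kcal/mol at PBE0-D3(BJ)/def2-SVP, 22.0 kcal/mol at ωB97X-D/6-311+G(d,p) and 27.0 kcal/mol at ωB97M-V/def2-TZVP. The blind forecast of 31.0 kcal/mol for the barrier in electronic energy with zero-point energy above the reactant at its lowest located minimum at ωB97M-V/def2-TZVP//B3LYP-D3(BJ)/def2-SVP in the gas phase was 4.0 kcal/mol too high.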